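Bonds to track in `CCCC(C)(C)[C:2]#[CH:1].C[S:6][OH:4]>>CCCC(C)(C)[C:2](=[CH2:1])[S@:6](C)=[O:4]`: C1-H4 and C2-S6 form, O4-H4 breaks. As drawn, from left to right, this step is a syn addition of a sulfenic acid to an alkyne over five centres, giving the vinyl sulfoxide. The alkyne `[CH:1]#[C:2]C(C)(C)CCC` is terminal: C1 is the end carbon and carries one hydrogen, and C2, triple-bonded to C1, carries a quaternary carbon with two methyl groups and a propyl chain. Both reacting carbons start with carbon and hydrogen as their only neighbours. The partner `C[S:6][OH:4]` is methanesulfenic acid: S6 has two single bonds, one to a methyl group and one to O4, and O4 carries H4. In the product `[CH2:1]=[C:2]([S@:6](C)=[O:4])C(C)(C)CCC`, C1 is a methylene end bearing the former H4 and its original hydrogen, and C2 bears S6 beside the quaternary carbon. S6 now has three neighbours, namely the methyl group, C2 and O4, with O4 drawn doubly bound, and it is drawn as a stereocentre. C1-C2, triple in the alkyne, is drawn double in the product. The class here is one where two molecules meet at the saddle point; the barriers stand above the separated molecules, and B3LYP-D3(BJ)/def2-SVP, gas phase, supplied energies, geometries and harmonic frequencies. The energy that vibrations keep at absolute zero, the zero-point energy, differs between starting point and saddle point: that difference is added to the electronic barrier. In electronic energy the barrier is 6.2 kcal/mol, with zero-point energy 4.7 kcal/mol: this step's correction comes to -1.5 kcal/mol. In the 338 steps counted for this class the median correction is -1.3 kcal/mol, four in five from -1.6 kcal/mol to -0.7 kcal/mol; this step's correction lies inside that range. An estimate for a further step of the class: its electronic barrier with 1.3 kcal/mol taken off, give or take 0.6 kcal/mol; at least four counted steps in five bear that out. On this step the rule predicts 4.9 kcal/mol, the calculation finds 4.7 kcal/mol, 0.2 kcal/mol away, inside the margin.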